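Start from the bonds that have to be made and broken, and read them off `N#C[C:9](=[CH2:8])[CH-:7][N+:5]#[C:1]C(F)F>>N#C[C:9]1=[CH:7][N:5]=[C:1](C(F)F)[CH2:8]1`. As drawn, from left to right, this step is a 1,5-electrocyclisation of a C-vinyl nitrile ylide. Which bond has to be made? C1-C8 forms, and it is the one new bond of the step. Which bond has to be broken outright? None, as drawn.

What are you starting from? An open chain carrying two formal charges. C7 bears the minus charge and one hydrogen, and N5 bears the plus charge. N5 is joined to C7 by a single bond and to C1 by a triple bond, and C1 bears the difluoromethyl group. C7 is also joined to C9, which bears the cyano group and a double bond to C8, a methylene end.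

What happens to the drawn bond orders? C8-C9 drops to a single bond, C7-C9 rises to a double bond, and C1-N5, triple in the reactant, is a double bond in the product. And what do you get? A neutral five-membered ring, closed by C1-C8, in which C8 is a methylene between C1 and C9 and the formal charges on C7 and N5 are gone.

Both barriers count from the reactant at its lowest located minimum, at B3LYP-D3(BJ)/def2-SVP in the gas phase, with geometries and harmonic frequencies of that level; in this class one molecule passes through the saddle point. Zero-point energy is what a molecule's vibrations keep at absolute zero; a barrier takes in its change from starting point to saddle point. In electronic energy the barrier is 12.5 kcal/mol, with zero-point energy 12.1 kcal/mol: this step's correction comes to -0.4 kcal/mol. The class is counted over 145 steps: their median correction is -0.4 kcal/mol, and four in five of them fall between -0.6 kcal/mol and -0.2 kcal/mol; the step told here lies inside that range. With only the electronic barrier of a further step in hand: take off 0.4 kcal/mol, keep 0.2 kcal/mol as margin; at least four of five counted steps lay inside. Here: 12.1 kcal/mol with the median correction, 12.1 kcal/mol by the calculation: 0.0 kcal/mol apart, inside the margin.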